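`C[C:7]1=[C:1]([CH:9]=[O:2])[N:6]1[C:4]#N>>C[C:7]1=[N:6][C:1]/1=[CH:9]\[O:2][C:4]#N`

Of the atoms of the aldehyde group and of the three-membered ring, whose charge changes most toward the negative on the way to the transition state?

As drawn, the reactant is a three-membered ring of two carbons and one nitrogen. The ring nitrogen bears a cyano group, one ring carbon a methyl group and the other ring carbon an aldehyde group. In the product the cyano group sits on the former aldehyde oxygen. O2-C4 forms and N6-C4 breaks.

Atom by atom, the IAO charge, at B3LYP-D3(BJ)/def2-SVP, in e at the reactant end of the path, then at the transition state, then at the product end: C4 0.18, 0.23, 0.30; N6 -0.25, -0.21, -0.22; C7 0.20, 0.26, 0.22; C1 0.04, -0.06, 0.04; C9 0.22, 0.10, -0.05; O2 -0.35, -0.26, -0.25.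

C9 is the carbon of the aldehyde group, placed between ring carbon C1 and oxygen O2. According to the calculation, the largest shift toward negative charge among the labelled atoms on the way to the transition state is C9's: 0.12 e.

Bond by bond, the Wiberg order (IAO basis, at B3LYP-D3(BJ)/def2-SVP) at the reactant end of the path, the transition state, the product end: O2-C4 0.00, 0.72, 1.16; N6-C4 1.16, 0.69, 0.00; C7-N6 0.89, 1.33, 1.74; C7-C1 1.78, 1.29, 1.06; C1-C9 1.08, 1.48, 1.77; C9-O2 1.85, 1.27, 0.92.

C4 is the carbon of the cyano group, held by ring nitrogen N6 in the reactant and by oxygen O2 in the product. For this pair of bonds the computed orders show that among the bonds that form or break the one furthest along at the transition state is O2-C4, which forms, at 61% of its change in bond order; the one least far along is N6-C4, which breaks, at 40%.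

A synchronicity of 1 would mean that the bonds that form or break (O2-C4 and N6-C4) have all gone through the same share of their change in bond order at the transition state; it is 0.79, and the bonds that only change their order are not counted in it.

In the mode that belongs to the single imaginary frequency of 615i cm-1 at the transition state, O2-C4 has the largest share of the stretching of the two forming and breaking bonds: 57%.

The Wiberg orders of an atom's own changing bonds, summed at the reactant end of the path, then at the transition state, then at the product end: C9 (C1-C9 and C9-O2): 2.93, 2.75, 2.69, with a value at the transition state that is neither its lowest nor its highest by as much as 0.10.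

For the passage of the cyano group from ring nitrogen to aldehyde oxygen the calculation gives a barrier of 57.4 kcal/mol in electronic energy above the minimum at the reactant end of the path at ωB97M-V/def2-TZVP//B3LYP-D3(BJ)/def2-SVP in the gas phase.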